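`C[c:9]1[cH:2][cH:4]c(=O)o[cH:3]1.O=[N+]([O-])c1ccc([C:8]#[CH:5])cc1`

The bonds to be made are C4-C5 and C3-C8, and those that change order are C4-C2, C9-C3, C2-C9 and C5-C8, in the reaction `C[c:9]1[cH:2][cH:4]c(=O)o[cH:3]1.O=[N+]([O-])c1ccc([C:8]#[CH:5])cc1>>C[C:9]1=[CH:2][C@H:4]2C(=O)O[C@@H:3]1[C:8](c1ccc([N+](=O)[O-])cc1)=[CH:5]2`. As drawn, from left to right, this step is a Diels-Alder reaction of a 2-pyrone with an alkyne.

The pyrone `C[c:9]1[cH:2][cH:4]c(=O)o[cH:3]1` is a six-membered lactone, its ring holding five carbons and one oxygen. Around the ring from the carbonyl carbon stand C4, C2, C9 and C3, and C3 is bonded to the ring oxygen. C4, C2 and C3 each bear one hydrogen; C9 bears the methyl group. In the localised drawing of this ring, C4-C2 and C9-C3 are double bonds, and C2-C9 is the single bond between them. The reacting ends of this four-carbon unit are C4, next to the carbonyl carbon, and C3, next to the ring oxygen.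

The alkyne `[CH:5]#[C:8]c1ccc([N+](=O)[O-])cc1` has a benzene ring with a nitro group para to the triple bond. In C5-C8, C8 bears that benzene ring and C5 bears one hydrogen.

The labels pair the ends: C4-C5 forms between the carbon next to the carbonyl carbon and the hydrogen-bearing alkyne carbon, and C3-C8 forms between the carbon next to the ring oxygen and the alkyne carbon with the benzene ring. C4-C2 and C9-C3 each drop to a single bond, and C2-C9 rises to a double bond. C5-C8, a triple bond in the alkyne, is a double bond in the product.

New in `C[C:9]1=[CH:2][C@@H:4]2[CH:5]=[C:8](c3ccc([N+](=O)[O-])cc3)[C@H:3]1OC2=O` is a six-membered all-carbon ring of C3, C8, C5, C4, C2 and C9, with the lactone link of ring oxygen and carbonyl carbon spanning C3 and C4 as a bridge. C3 now bears the ring oxygen, C8, C9 and one hydrogen; C4 bears the carbonyl carbon, C5, C2 and one hydrogen.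

B3LYP-D3(BJ)/def2-SVP for energies, geometries and harmonic frequencies alike, ideal gases at 298.15 K and 1 atm each; in this class two molecules meet at the saddle point, and barriers count from the separated molecules. Added here are the changes in zero-point energy and thermal enthalpy and the entropy term, which is minus the temperature times the change in entropy. The barrier goes from 17.7 kcal/mol in electronic energy to 29.9 kcal/mol in free energy: by +12.2 kcal/mol. By itself the entropy term is +11.9 kcal/mol: two molecules that moved freely are one unit at the saddle point, and that motion is now vibration. 157 reactions of the class are counted: their median correction is +13.5 kcal/mol, and four of five run from +12.4 kcal/mol to +14.8 kcal/mol; here it lies under that range. For a further reaction of the class: its electronic barrier plus 13.5 kcal/mol, margin 1.3 kcal/mol: enough in at least four of five counted reactions. This reaction's own sum, 31.2 kcal/mol, misses the computed 29.9 kcal/mol by 1.3 kcal/mol: inside the margin; the margin is the longer of that range's two sides from the median, so a reaction beyond the end nearer the median can still lie inside it.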